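`N#CC[N:7]=[N+:9]=[N-:4].C[C:2](C1CC1)=[CH2:1]`

Notes to self, azide plus alkene. The ring of atoms in which the bonds change runs C1, C2, N4, N9, N7 and back to C1: at the saddle point the reacting atoms form a ring of five. The whole step is `N#CC[N:7]=[N+:9]=[N-:4].C[C:2](C1CC1)=[CH2:1]>>C[C@:2]1(C2CC2)[N:4]=[N:9][N:7](CC#N)[CH2:1]1`.

The partners are the azide `N#CC[N:7]=[N+:9]=[N-:4]` and the alkene `C[C:2](C1CC1)=[CH2:1]`. In the azide, N7 carries the cyanomethyl group, N9 is the middle nitrogen with the formal positive charge, and N4 is the terminal nitrogen with the formal negative charge. In the alkene, C1 is the methylene end, while C2 holds the methyl group and the cyclopropyl ring. Two bonds form: N7-C1 is a new bond and N4-C2 is a new bond. Along the way C1-C2 drops to a single bond and N7-N9 drops to a single bond. The product `C[C@:2]1(C2CC2)[N:4]=[N:9][N:7](CC#N)[CH2:1]1` then has the substituted nitrogen next to the methylene carbon, and C2 ends up as a carbon with four non-hydrogen neighbours.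

Housekeeping on the energies: the level is B3LYP-D3(BJ)/def2-SVP in the gas phase and the energies are given in electronic energy, unless something else is named; a barrier is counted from the separated molecules. The saddle point and the minima on both sides were optimised there, and every other level is a single point on those structures.

Questions I want answered. How high is the barrier at the geometry's own level? What do the two other levels give for this same saddle point? How does the reaction energy come out at each?

Barriers: the barrier in electronic energy above the separated molecules in the gas phase, always with the saddle point and the minima on both sides as optimised at B3LYP-D3(BJ)/def2-SVP, comes to 12.3 kcal/mol at B3LYP-D3(BJ)/def2-SVP, 19.0 kcal/mol at B3LYP/6-31G(d) and 12.6 kcal/mol at PBE0-D3(BJ)/def2-SVP.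

Reaction energies next. At the geometry's own level the calculation finds a reaction energy in electronic energy between the separate, relaxed molecules of the two sides at B3LYP-D3(BJ)/def2-SVP in the gas phase that comes to -32.9 kcal/mol. The second level has a reaction energy in electronic energy between the separate, relaxed molecules of the two sides at B3LYP/6-31G(d)//B3LYP-D3(BJ)/def2-SVP in the gas phase that comes to -26.9 kcal/mol. The third yields a reaction energy in electronic energy between the separate, relaxed molecules of the two sides at PBE0-D3(BJ)/def2-SVP//B3LYP-D3(BJ)/def2-SVP in the gas phase that comes to -40.6 kcal/mol.

Now the shifts against the geometry's own level, same order. In electronic energy in the gas phase, the change from B3LYP-D3(BJ)/def2-SVP to B3LYP/6-31G(d)//B3LYP-D3(BJ)/def2-SVP raises the barrier, counted from the separated molecules, by 6.7 kcal/mol. In electronic energy in the gas phase, the change from B3LYP-D3(BJ)/def2-SVP to PBE0-D3(BJ)/def2-SVP//B3LYP-D3(BJ)/def2-SVP moves the barrier, counted from the separated molecules, by 0.3 kcal/mol, which counts as about the same.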